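The case starts from the drawn reaction, `C[CH2:3][OH:8].Fc1cccc([N:9]=[CH2:6])c1>>C[CH:3]=[O:8].Fc1cccc([NH:9][CH3:6])c1`. On the left, C3 of the alcohol bears the methyl group and O8, and O8 bears H8. Of the two hydrogens on C3, H3 is the one that moves. In the imine, C6 is a methylene end, and N9 carries a ring of six carbons with the fluorine at the position meta to N9. As drawn, from left to right, this step is an uncatalysed transfer of two hydrogens from an alcohol to an imine.

The drawing fixes the bookkeeping: H3 passes from C3 to C6, and H8 passes from O8 to N9. H3-C3 and O8-H8 break, H3-C6 and H8-N9 form, C3-O8 rises to a double bond and C6-N9 drops to a single bond.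

The saddle point and the minima on both sides were optimised at B3LYP-D3(BJ)/def2-SVP, and every other level named below is a single point on those geometries. Three questions are open. How high does the saddle point lie above the separated molecules? How far does that figure differ from one level to the next, with the geometries held as they are? And what separates the two sides of the step? The discussion concerns this one saddle point and these levels alone, and it ranks none of them.

What follows is electronic energy at B3LYP-D3(BJ)/def2-SVP in the gas phase, with each barrier counted from the separated molecules, wherever nothing else is named.

The shifts come ahead of the barriers themselves, and the first to consider belongs to the dispersion term. At B3LYP-D3(BJ)/def2-SVP, in electronic energy, the D3(BJ) dispersion term lowers the barrier, counted from the separated molecules, by 5.5 kcal/mol. The basis set stays in place for the next shift: with B3LYP-D3(BJ)/def2-SVP as the reference, PBE0-D3(BJ)/def2-SVP//B3LYP-D3(BJ)/def2-SVP gives a barrier, counted from the separated molecules, that is 1.9 kcal/mol lower, in electronic energy in the gas phase. Two levels remain, each with a new functional and a new basis set. For the first of them, with B3LYP-D3(BJ)/def2-SVP as the reference, ωB97M-V/def2-TZVP//B3LYP-D3(BJ)/def2-SVP gives a barrier, counted from the separated molecules, that is 11.3 kcal/mol higher, in electronic energy in the gas phase. For the second, with B3LYP-D3(BJ)/def2-SVP as the reference, ωB97X-D/6-311+G(d,p)//B3LYP-D3(BJ)/def2-SVP gives a barrier, counted from the separated molecules, that is 9.3 kcal/mol higher, in electronic energy in the gas phase.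

Now the barriers themselves, taken in the same sequence. In the calculation, level after level on the same structures (the saddle point and the minima on both sides, from B3LYP-D3(BJ)/def2-SVP), the barrier in electronic energy above the separated molecules in the gas phase reads 15.7 kcal/mol at B3LYP-D3(BJ)/def2-SVP, 21.2 kcal/mol at B3LYP/def2-SVP, 13.8 kcal/mol at PBE0-D3(BJ)/def2-SVP, 27.0 kcal/mol at ωB97M-V/def2-TZVP and 25.0 kcal/mol at ωB97X-D/6-311+G(d,p).

The third question leaves the saddle point and looks at the two sides of the step, `CCO` with `C=Nc1cccc(F)c1` on the left and `CC=O` with `CNc1cccc(F)c1` on the right. The reference figure is a reaction energy of -15.6 kcal/mol in electronic energy between the separate, relaxed molecules of the two sides at B3LYP-D3(BJ)/def2-SVP in the gas phase. The same sequence of levels then brings a reaction energy of -15.3 kcal/mol in electronic energy between the separate, relaxed molecules of the two sides at B3LYP/def2-SVP//B3LYP-D3(BJ)/def2-SVP in the gas phase. Next stands a reaction energy of -16.5 kcal/mol in electronic energy between the separate, relaxed molecules of the two sides at PBE0-D3(BJ)/def2-SVP//B3LYP-D3(BJ)/def2-SVP in the gas phase. The two remaining levels complete the account, the first with a reaction energy of -12.9 kcal/mol in electronic energy between the separate, relaxed molecules of the two sides at ωB97M-V/def2-TZVP//B3LYP-D3(BJ)/def2-SVP in the gas phase. The second closes the series with a reaction energy of -14.0 kcal/mol in electronic energy between the separate, relaxed molecules of the two sides at ωB97X-D/6-311+G(d,p)//B3LYP-D3(BJ)/def2-SVP in the gas phase.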